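Two bonds have to be made in `[CH:6]#[N+:3][NH-:7].C[C@H](C(F)(F)F)[CH:4]=[O:2]>>C[C@H](C(F)(F)F)[C@@H:4]1[NH:7][N:3]=[CH:6][O:2]1`: C6-O2 and N7-C4. The step drawn here, read from left to right, is a 1,3-dipolar cycloaddition of a nitrile imine to a carbonyl group. The left side holds two molecules. The nitrile imine is a chain of three heavy atoms: C6, carrying one hydrogen, is triple-bonded to N3, which carries the formal positive charge, and N3 is singly bonded to N7, which carries one hydrogen and the formal negative charge. The second molecule is an aldehyde: C4 is double-bonded to O2 and carries one hydrogen and a stereogenic carbon, and that carbon bears a hydrogen, a methyl group and a trifluoromethyl group. The right side holds one neutral molecule, a five-membered ring that runs O2, C4, N7, N3, C6 and back to O2, closed by the two new bonds. No connection between atoms is broken outright: O2-C4 drops to a single bond, and C6-N3, drawn triple on the left, is drawn double in the ring. C4, bonded in the product to O2, N7, a hydrogen and the side-chain carbon, is a new stereocentre, with its configuration as drawn. Each reaction energy is taken between the separate, relaxed molecules of the two sides; the energies are electronic, in the gas phase; only the level of the energy changes: the geometries are those of B3LYP-D3(BJ)/def2-SVP. At B3LYP-D3(BJ)/def2-SVP this step's reaction energy is -54.1 kcal/mol; at ωB97M-V/def2-TZVP it is -59.2 kcal/mol: a shift of -5.1 kcal/mol. Among the 67 steps counted for this class, shifts run from -7.6 kcal/mol to -4.9 kcal/mol in eight cases of ten, with a median of -5.9 kcal/mol; this step is among those counted and lies inside that span. On a further step of the class, the class's rule gives its reaction energy at ωB97M-V/def2-TZVP as the one at B3LYP-D3(BJ)/def2-SVP less 5.9 kcal/mol, usually to within 1.7 kcal/mol, as far as that span reaches from the median; the margin tells how well the one level can stand in for the other in this class, not how accurate either is. On this step: -54.1 kcal/mol less 5.9 kcal/mol gives -60.0 kcal/mol; the value computed at ωB97M-V/def2-TZVP is -59.2 kcal/mol; 0.8 kcal/mol apart, inside the margin.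

How often such an estimate holds was counted on some computed cases of the class; for further cases it may hold less often.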